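`CS[C:6]([O:3][CH2:8][C:2](C)=[CH2:7])=[S:9]`

Trust nothing but the drawing to begin with. C6 carries a methylthio group and is joined to O3 and, by a double bond, to S9. O3 is bonded to the methylene carbon C8, C8 to C2, and C2 bears a methyl group and a double bond to the methylene end C7. The step as drawn is `CS[C:6]([O:3][CH2:8][C:2](C)=[CH2:7])=[S:9]>>CS[C:6](=[O:3])[S:9][CH2:7][C:2](C)=[CH2:8]`. The step drawn here, read from left to right, is a concerted [3,3] rearrangement of an O-allylic thiono compound to the S-allylic thiolo compound. S9-C7 forms and O3-C8 breaks. C6-O3 rises to a double bond, C8-C2 rises to a double bond, S9-C6 drops to a single bond and C2-C7 drops to a single bond.

From the structures the forecaster reasoned that the breaking and forming bonds would be coupled through the cyclic array of electrons, so that the path should run in one stage. It reasoned that a carbon-oxygen double bond in place of a weaker carbon-sulfur double bond should make the step exothermic, and it expected an early transition state for that reason. The forecaster thought that a large and polarizable sulfur atom would begin bonding at long range; it expected S9-C7 to change before O3-C8. The forecaster argued that the boat form of the ring of six atoms would cost energy against a chair, and it guessed a barrier somewhat above what a chair would give.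

Each of those claims needs testing against the path. Two conventions first. Unless something else is named, an energy here is an electronic energy at B3LYP-D3(BJ)/def2-SVP in the gas phase, and a barrier is counted from the minimum at the reactant end of the path. This step's numbers are for its boat transition state. Bond orders are Wiberg bond orders in the IAO basis.

What do S9-C7 and O3-C8 look like near the start of the stretch? 4% into the stretch of the path in which the bonds change, the electronic energy at B3LYP-D3(BJ)/def2-SVP in the gas phase stands at 16.1 kcal/mol above the minimum at the reactant end of the path; S9-C7 is 2.80 Å long (bond order 0.05), O3-C8 is 1.53 Å long (0.82).

Where does the transition state lie? The transition state lies at 35% of the stretch of the path in which the bonds change. On its position, the blind forecast that the transition state would be early does not hold: judged by how far the bond changes have come at the transition state, 42% on average (under 40% early, over 60% late), the transition state is central; the per cent of the stretch says where it lies on the way, which is another measure.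

How high is the saddle point? The calculation gives a barrier in electronic energy above the minimum at the reactant end of the path at ωB97M-V/def2-TZVP//B3LYP-D3(BJ)/def2-SVP in the gas phase that comes to 31.9 kcal/mol. Beside it stands a barrier in electronic energy above the minimum at the reactant end of the path at B3LYP-D3(BJ)/def2-SVP in the gas phase that comes to 26.4 kcal/mol. The blind forecast of 26.0 kcal/mol for the barrier in electronic energy above the minimum at the reactant end of the path at B3LYP-D3(BJ)/def2-SVP in the gas phase came out 0.4 kcal/mol too low, which counts as a hit.

Do S9-C7 and O3-C8 change in a single sweep or in separate stages? The blind forecast that the path would run in one stage holds: along the path the bonds change in one stage. As for the sequence, the forecast that S9-C7 would change before O3-C8 along the path does not hold: along the path O3-C8 changes before S9-C7. Bond by bond, O3-C8 reaches half of its change at 33% of the stretch of the path in which the bonds change, and S9-C7 reaches half of its change at 51% of that stretch.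

What remains of O3-C8 further on, and how close is S9-C7? 98% into the stretch of the path in which the bonds change, the electronic energy at B3LYP-D3(BJ)/def2-SVP in the gas phase stands at 5.7 kcal/mol above the minimum at the reactant end of the path; S9-C7 is 1.99 Å long (bond order 0.88), O3-C8 is 2.51 Å long (0.02). At 98% of that stretch the path is not yet at its end: the energy there lies 16.4 kcal/mol above the minimum at the product end of the path. The step carries a -10.7 kcal/mol reaction energy in electronic energy between the minima at the two ends of the path at B3LYP-D3(BJ)/def2-SVP in the gas phase.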